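Reading `FC(F)(F)[C:9]#[N+:5][S-:2].FC(F)(F)[C:6]#[CH:3]>>FC(F)(F)[c:9]1[n:5][s:2][cH:3][c:6]1C(F)(F)F` from left to right, the bonds to make are C9-C6 and S2-C3, and the two triple bonds that have to give up bond order are C9-N5 and C6-C3. As drawn, from left to right, this step is a 1,3-dipolar cycloaddition of a nitrile sulfide to an alkyne.

The nitrile sulfide `FC(F)(F)[C:9]#[N+:5][S-:2]` has a three-atom reacting chain: C9, N5 and S2. C9 carries a trifluoromethyl group and is joined to N5 by a triple bond. N5 bears a formal positive charge and has a single bond to S2. S2 is the terminal atom of the chain, has no other substituent and bears a formal negative charge. The two ends of this chain, C9 and S2, are the atoms that take up the new bonds, while N5 gains no new partner.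

The alkyne `FC(F)(F)[C:6]#[CH:3]` is a terminal one. C3 carries a hydrogen, and C6 carries a trifluoromethyl group. The pairing as drawn is specific: C9 goes to C6, and S2 goes to C3. That brings the two carbons bearing trifluoromethyl groups next to each other, and it puts the sulfur on the carbon with the hydrogen.

The product `FC(F)(F)[c:9]1[n:5][s:2][cH:3][c:6]1C(F)(F)F` is a five-membered isothiazole ring, closed by the new bonds C9-C6 and S2-C3, and it has no formal charges. C9-N5 and C6-C3 each remain a bond between the same two atoms, drawn now as a ring bond.

Electronic energies in the gas phase, barriers from the separated molecules; both levels on geometries from B3LYP-D3(BJ)/def2-SVP. Between B3LYP/def2-SVP and B3LYP-D3(BJ)/def2-SVP this step's barrier moves by -6.4 kcal/mol: from 8.4 kcal/mol to 2.0 kcal/mol. That move has a median of -8.1 kcal/mol in its class (298 steps computed alike) and runs from -10.0 kcal/mol to -6.1 kcal/mol in eight of ten: this step lies inside that span. The barrier at B3LYP/def2-SVP with the class's median added came within 2.0 kcal/mol of the barrier at B3LYP-D3(BJ)/def2-SVP in eight of ten or more of these steps: allow for as much on a next step of the class. This step's own sum, 0.3 kcal/mol, misses its barrier at B3LYP-D3(BJ)/def2-SVP by 1.7 kcal/mol: within the allowance.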